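Question: given `c1coc([C@@H:6]([CH:3]=[CH2:8])[O:1][C:5]#[N:9])c1>>c1coc(/[CH:6]=[CH:3]/[CH2:8][N:9]=[C:5]=[O:1])c1`, which bonds change between which labelled atoms, and how far does the barrier of this step differ between two kinds of calculation on the same geometries?

The bond to be made is N9-C8, and the bond to be broken is O1-C6. The step drawn here, read from left to right, is a [3,3]-sigmatropic rearrangement of an allylic cyanate or thiocyanate to an isocyanate or isothiocyanate.

The reactant `[CH2:8]=[CH:3][C@@H:6]([O:1][C:5]#[N:9])c1ccco1` has its reacting atoms in one open chain. C6 is a stereocentre that bears one hydrogen, O1, a vinyl group and a furan ring, which is attached through the ring carbon next to the ring oxygen. In the vinyl group, C3 is the inner carbon and C8 the terminal methylene end. O1 links C6 to C5, and C5 is the carbon of the cyano group, triple-bonded to the nitrogen N9.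

The new bond N9-C8 joins that nitrogen to the methylene end, and O1-C6 is lost. C5-O1 rises to a double bond. N9-C5, a triple bond as drawn in the reactant, is a double bond as drawn in the product. C3-C8 drops to a single bond, and C6-C3 rises to a double bond. At the saddle point the reacting atoms O1, C5, N9, C8, C3 and C6 form a ring of six atoms. The furan ring has no bond on the list of changes.

The product `[O:1]=[C:5]=[N:9][CH2:8]/[CH:3]=[CH:6]/c1ccco1` carries a new isocyanate group, in which C5 bears N9 and O1, on the methylene carbon C8. C6 and C3 each bear one hydrogen across the new double bond, drawn trans, and C6 is a stereocentre no longer.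

Counted from the reactant at its lowest located minimum: electronic energies, gas phase, geometries from B3LYP-D3(BJ)/def2-SVP throughout. At B3LYP/def2-SVP this step's barrier is 7.5 kcal/mol, at B3LYP-D3(BJ)/def2-SVP 6.6 kcal/mol: a move by -0.9 kcal/mol. For that change the class's median is -1.8 kcal/mol over 165 steps computed alike; eight of ten lie between -2.7 kcal/mol and -0.8 kcal/mol; this step lies inside that span. In eight of ten or more of these steps the class's median, added to the barrier at B3LYP/def2-SVP, gave the barrier at B3LYP-D3(BJ)/def2-SVP to within 1.0 kcal/mol: on a next step of the class computed alike allow for that much. For this step too the sum came within the allowance: 5.7 kcal/mol, 0.9 kcal/mol from its barrier at B3LYP-D3(BJ)/def2-SVP.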